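`O=[S:7]1(=O)[CH2:2][CH:8]=[CH:1][C:10](c2cccc(C(F)(F)F)c2)=[CH:5][CH2:4]1`

Let us find the bonds made and broken at S7, C2 and C4 in this reaction: `O=[S:7]1(=O)[CH2:2][CH:8]=[CH:1][C:10](c2cccc(C(F)(F)F)c2)=[CH:5][CH2:4]1>>O=[S:7]=O.FC(F)(F)c1cccc(/[C:10](=[CH:1]/[CH:8]=[CH2:2])[CH:5]=[CH2:4])c1`. As drawn, from left to right, this step is a cheletropic loss of sulfur dioxide from a 2,7-dihydrothiepine 1,1-dioxide to a hexa-1,3,5-triene whose middle double bond is cis along the chain.

What do you have on the left? One molecule, a seven-membered ring that holds a single sulfur atom. That sulfur, S7, bears two oxygens, each drawn with a double bond, and its two ring bonds go to C2 and C4. Both C2 and C4 are methylene carbons, each with two hydrogens. The ring has two double bonds, C8-C1 and C10-C5, and C10 bears a benzene ring with a trifluoromethyl group meta to the point of attachment.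

What do you have on the right? Two molecules. One is sulfur dioxide, made of S7 and its two oxygens, with no carbon attached. The other is an open chain of six carbons in the order C2, C8, C1, C10, C5, C4.

Which bonds are gone? C2-S7 breaks and C4-S7 breaks. Which bonds are new? No pair of atoms gets a new link, and what is new on the product side is double-bond order. C2-C8 rises to a double bond, C1-C10 rises to a double bond, and C5-C4 rises to a double bond. C8-C1 drops to a single bond, and C10-C5 drops to a single bond. Where do the methylene carbons end up? C2 and C4 are the two methylene ends of the chain.

The two reaction energies told here are taken between the separate, relaxed molecules of the two sides, as the product side's energy less the reactant side's; the class is one in which one molecule becomes two; energies, geometries and harmonic frequencies alike come from B3LYP-D3(BJ)/def2-SVP, gas phase; 298.15 K, every species an ideal gas at 1 atm. For this step the calculation gives a reaction energy of 13.3 kcal/mol in electronic energy and of -4.5 kcal/mol in free energy: its correction is -17.8 kcal/mol. By itself the entropy term is -15.0 kcal/mol: each of the two products has translation and rotation of its own, where the one reactant had a single share; beside the entropy term stands -2.8 kcal/mol of zero-point energy and thermal enthalpy. Leaving the class aside and counting all 8,144 computed steps in which one molecule becomes two, none larger than 24 non-hydrogen atoms, the corrections have their median at -15.1 kcal/mol; -17.1 kcal/mol to -13.3 kcal/mol holds four in five; for a step whose class is not counted, that gives: electronic reaction energy less 15.1 kcal/mol, margin 2.0 kcal/mol. That margin comes from the steps counted, most of which lose a small molecule, and does not hold for every class: many steps that split a molecule take off about 18 kcal/mol. The 137 steps counted for this class have their median correction at -18.0 kcal/mol, and four in five of the corrections lie between -18.7 kcal/mol and -17.6 kcal/mol; the step told here stands inside that range. On a further step of the class the estimate of the reaction energy in free energy is its electronic reaction energy less 18.0 kcal/mol, give or take 0.7 kcal/mol, that range's farthest reach from its median; such a margin covers the correction alone and says nothing of how accurate either reaction energy is. For this step the coarser estimate is -1.8 kcal/mol, the computed value -4.5 kcal/mol: 2.7 kcal/mol away, outside the coarser rule's margin of 2.0 kcal/mol. With the class's median instead, 13.3 kcal/mol less 18.0 kcal/mol makes -4.7 kcal/mol, 0.2 kcal/mol away from the computed -4.5 kcal/mol, inside the class's margin of 0.7 kcal/mol; here the class's rule comes nearer. B3LYP-D3(BJ)/def2-SVP puts this step's electronic reaction energy too low: on the same geometries ωB97M-V/def2-TZVP gives +21.2 kcal/mol. In free energy that makes +3.4 kcal/mol, which is uphill, not downhill.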